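`C[CH2:3]/[CH:4]=[N:8]\[NH:2]O`

Two bonds must break and one must form: C3-C4 and N2-H2 break and C3-H2 forms, in this reaction: `C[CH2:3]/[CH:4]=[N:8]\[NH:2]O>>C[CH3:3].O[N:2]=[N+:8]=[CH-:4]`. A carbon-hydrogen bond forms, a carbon-carbon bond breaks, a hydrogen-nitrogen bond breaks and a nitrogen-nitrogen single bond becomes a double bond: this step and the other members of its class, steps that start from one molecule, taken from a public data set and computed anew, share this pattern of bonds. For the class it counts which bonds change and which of them share an atom, nothing else in the molecule; no member has more than 10 non-hydrogen atoms. What are you looking at? The reactant `C[CH2:3]/[CH:4]=[N:8]\[NH:2]O` is an open chain of six non-hydrogen atoms. Start at the carbon end: a methyl group is bonded to the methylene carbon C3, and C3 is bonded to C4. C4 carries one hydrogen and is double-bonded to N8. N8 is singly bonded to N2, and N2 carries a hydroxyl group and the hydrogen H2. Where does that hydrogen end up? H2 leaves N2 and ends on C3, the same carbon whose bond to C4 breaks. The ethyl group of the reactant thereby becomes a separate molecule, ethane, `CC`. The other product is `[CH-:4]=[N+:8]=[N:2]O`, a nitrile imine. In it, N2-N8 rises to a double bond. N8 now has two double bonds and bears a formal positive charge, and C4 bears a formal negative charge. Both barriers are electronic energies in the gas phase, counted from the minimum at the reactant end of the path, on geometries from B3LYP-D3(BJ)/def2-SVP. This step's barrier reads 88.3 kcal/mol at M06-2X/def2-TZVP and 86.9 kcal/mol at ωB97M-V/def2-TZVP, a move by -1.4 kcal/mol. In its class, 57 steps computed alike, the same change comes to 0.0 kcal/mol in the median and to between -0.5 kcal/mol and +0.4 kcal/mol in eight of ten: this step lies under the lower end of that span. The class's median move is small, 0.0 kcal/mol, so it is the allowance that counts; for a next step of this class computed alike, add the class's median to its barrier at M06-2X/def2-TZVP and allow 0.5 kcal/mol either way for the barrier at ωB97M-V/def2-TZVP: of the steps counted, eight of ten or more bear that out. Left as it stands, this step's 88.3 kcal/mol at M06-2X/def2-TZVP lies 1.4 kcal/mol from its barrier at ωB97M-V/def2-TZVP; the sum with the median, 88.3 kcal/mol, is 1.4 kcal/mol off, outside the allowance. This step belongs to the 57 steps counted.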